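Question: for the ring opening `CC(=O)[N:6]1[O:9][CH:1]1N>>CC(=O)[N:6]([O-:9])[CH:1]=[NH2+]`, how high is the barrier at the level of the geometry, and what do the other levels give on the same optimised structures?

Answer. Begin with the groups as drawn. In `CC(=O)[N:6]1[O:9][CH:1]1N` the atoms C1, N6 and O9 make up a ring in which each is bonded to the other two. N6 carries an acetyl group outside that ring. C1 carries a hydrogen and a primary amino group. O9 has no substituent beyond its two ring neighbours.

In the product `CC(=O)[N:6]([O-:9])[CH:1]=[NH2+]` the ring is gone. O9 remains attached to N6 and is drawn with a negative formal charge. C1 remains attached to N6 and is drawn with a double bond to the former amino nitrogen, which now holds the positive formal charge. The acetyl group on N6 is unchanged. Read from the two drawings, a single ring bond has to give way: C1-O9 breaks. No new bond between heavy atoms is needed and no hydrogen moves. At the saddle point the reacting atoms form a ring of three atoms, namely C1, N6 and O9.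

Two things are then open. How much energy does it take to part C1 from O9? And how much of that number belongs to the level chosen for the energy?

The convention comes first: the level is B3LYP-D3(BJ)/def2-SVP in the gas phase and the energies are given in electronic energy, unless something else is named; a barrier is counted from the minimum at the reactant end of the path. The saddle point and the minima on both sides of it were optimised there, and every other level is a single point on those geometries.

For the opening of the ring the calculation finds a barrier of 20.5 kcal/mol in electronic energy above the minimum at the reactant end of the path at B3LYP-D3(BJ)/def2-SVP in the gas phase. Between the two ends of the path lies a -17.8 kcal/mol reaction energy in electronic energy between the minima at the two ends of the path at B3LYP-D3(BJ)/def2-SVP in the gas phase.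

Next, the single points at the second level yield a barrier of 21.0 kcal/mol in electronic energy above the minimum at the reactant end of the path at B3LYP/def2-SVP//B3LYP-D3(BJ)/def2-SVP in the gas phase. As for the shift, going from B3LYP-D3(BJ)/def2-SVP to B3LYP/def2-SVP//B3LYP-D3(BJ)/def2-SVP, in electronic energy in the gas phase, moves the barrier, counted from the minimum at the reactant end of the path, by 0.5 kcal/mol, which counts as about the same. The companion value is a -17.2 kcal/mol reaction energy in electronic energy between the minima at the two ends of the path at B3LYP/def2-SVP//B3LYP-D3(BJ)/def2-SVP in the gas phase.

The third level comes out with a barrier of 24.2 kcal/mol in electronic energy above the minimum at the reactant end of the path at ωB97M-V/def2-TZVP//B3LYP-D3(BJ)/def2-SVP in the gas phase. Its companion value is a -12.3 kcal/mol reaction energy in electronic energy between the minima at the two ends of the path at ωB97M-V/def2-TZVP//B3LYP-D3(BJ)/def2-SVP in the gas phase. Against the level of the geometry, going from B3LYP-D3(BJ)/def2-SVP to ωB97M-V/def2-TZVP//B3LYP-D3(BJ)/def2-SVP, in electronic energy in the gas phase, raises the barrier, counted from the minimum at the reactant end of the path, by 3.7 kcal/mol.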